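The forecaster could see two drawn structures, the bonds that change between them, the level and the medium. It could see no energy, no length and no bond order of the calculation.

The drawn step is `c1ccc(-c2ccc[c:3]([N+:9]#[C-:8])c2)cc1>>c1ccc(-c2ccc[c:3]([C:8]#[N:9])c2)cc1`. The step drawn here, read from left to right, is a rearrangement of an isocyanide to a nitrile.

What can be read off the drawing? Both molecules carry two six-membered rings joined by a single bond. On the left, N9 is attached to the ring carbon C3 and bears a formal positive charge, while the terminal carbon C8 bears a formal negative one. On the right, C8 is attached to C3, N9 is the terminal atom, and the formal charges are gone. The carbon-nitrogen bond is drawn triple on both sides. C3-C8 forms and C3-N9 breaks. The second ring stands meta to C3 throughout.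

What route should the atoms take? The forecaster pictured the aryl group shifting across the carbon-nitrogen unit. It expected C3 to be partly bonded to both N9 and C8 at the saddle point, with the carbon-nitrogen bond kept intact. The forecaster pictured that structure as something like an aryl cation paired with a cyanide unit.

How high should the barrier be? The forecaster reasoned that the migrating group would have to build bridging character while keeping a strong multiple bond in place. It thought the pi system of the ring would ease this by supporting partial positive charge at C3. The forecaster judged that the meta ring would add only a small further lowering. From these steps the forecaster concluded with a single figure for the barrier.

What should the saddle point look like? The bridged geometry should make it look central, the forecaster concluded, and that was its commitment on position. The forecaster expected the forming bond C3-C8 to be slightly longer than the breaking bond C3-N9, and it attached a definite length to each.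

Now to the calculation. The level is ωB97M-V/def2-TZVP//B3LYP-D3(BJ)/def2-SVP in the gas phase and the energies are given in electronic energy, unless something else is named; a barrier is counted from the reactant at its lowest located minimum.

Does anything lie between the two ends of the path? The path runs in one stage.

What is the overall balance between the two sides? The two isomers are separated by a reaction energy of -19.7 kcal/mol in electronic energy between the separate, relaxed molecules of the two sides at ωB97M-V/def2-TZVP//B3LYP-D3(BJ)/def2-SVP in the gas phase.

How high is the climb? The calculation arrives at a barrier of 37.2 kcal/mol in electronic energy above the reactant at its lowest located minimum at ωB97M-V/def2-TZVP//B3LYP-D3(BJ)/def2-SVP in the gas phase. The blind forecast of 36.0 kcal/mol for the barrier in electronic energy above the reactant at its lowest located minimum at ωB97M-V/def2-TZVP//B3LYP-D3(BJ)/def2-SVP in the gas phase lies 1.2 kcal/mol under the calculated value and counts as a hit.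

How long are the two changing bonds? For the bond to nitrogen, the path opens with a C3-N9 distance of 1.38 Å at the reactant end of the path. Next comes a C3-N9 distance of 1.79 Å at the transition state. The forecast of 1.84 Å for C3-N9 is 0.05 Å longer than the calculated value and counts as a hit.

On the carbon side, the optimised structure has a C3-C8 distance of 1.64 Å. The forecast of 1.90 Å for C3-C8 is 0.26 Å longer than the calculated value. The guess that C3-C8 would be slightly longer than C3-N9 at the transition state does not hold: it is the shorter of the two. The path finishes with a C3-C8 distance of 1.44 Å at the product end of the path.

How far have the bonds come in electronic terms? By bond order is meant the Wiberg bond order in the IAO basis, by charge the IAO charge, at B3LYP-D3(BJ)/def2-SVP. The computed saddle point carries a bond order of 0.68 for C3-C8 at the transition state and a bond order of 0.45 for C3-N9. C3-C8 has made 62% of its change in bond order, and C3-N9 has made 59% of its change in bond order. The two forming and breaking bonds have made 61% of their change in bond order on average, with a synchronicity of 0.98 at the transition state. The blind forecast that the transition state would be central does not hold: the transition state is late.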